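`[H]/N=[CH:8]/[N:3]=[C:5](C)C`

C5-H8 has to be made and C8-H8 has to be broken here: `[H]/N=[CH:8]/[N:3]=[C:5](C)C>>C[CH:5](C)[N:3]=[C:8]=N`. A carbon-hydrogen bond forms, a carbon-hydrogen bond breaks, a carbon-nitrogen single bond becomes a double bond and a carbon-nitrogen double bond becomes a single bond: this step and the other members of its class, steps that start from one molecule, taken from two public data sets and computed anew, share this pattern of bonds. The class takes in which changing bonds share an atom and leaves out all else in a structure; in size the members go up to 8 non-hydrogen atoms.

Reading the reactant from its unlabelled end: a nitrogen carrying one hydrogen is double-bonded to C8. C8 carries H8 and has a single bond to N3. N3 has no hydrogen of its own and is double-bonded to C5, and C5 carries two methyl groups and no hydrogen. It is an open chain with two carbon-nitrogen double bonds, one on each side of C8-N3. H8 is bonded to C8 in the reactant and to C5 in the product, and both of those carbons are bonded to N3. In labels: C5-H8 forms, C8-H8 breaks, C8-N3 rises to a double bond and C5-N3 drops to a single bond. At the saddle point H8, C8, N3 and C5 make up a ring of four atoms. New in the product are the C5-H8 bond and the double bond between C8 and N3: C8 now bears a double bond to each nitrogen, a carbodiimide unit, and C5 now bears the former H8, two methyl groups and a single bond to N3, an isopropyl group on that nitrogen.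

In this class one molecule passes through the saddle point; its barriers here are measured from the minimum at the reactant end of the path, at B3LYP-D3(BJ)/def2-SVP, on that level's own geometries and harmonic frequencies, the gas ideal at 1 atm, 298.15 K. From electronic to Gibbs free energy a barrier adds three changes: zero-point energy, thermal enthalpy, and entropy times minus the temperature. This step's barrier is 72.0 kcal/mol in electronic energy and 68.7 kcal/mol in free energy: a correction of -3.3 kcal/mol. Four in five of 46 counted steps of the class show a correction from -4.7 kcal/mol to -2.5 kcal/mol, median -3.7 kcal/mol; this step's correction lies inside that range. On a further step of the class take 3.7 kcal/mol off the electronic barrier and keep a margin of 1.2 kcal/mol: that held in at least four of five counted steps. What the median correction gives here, 68.3 kcal/mol, misses the computed 68.7 kcal/mol by 0.4 kcal/mol: inside the margin.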